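`C[c:3]1c(=O)o[cH:5][cH:1][cH:6]1.OC[C:7]#[CH:4]`

On the ring of the pyrone, C3 carries the methyl group and stands next to the carbonyl carbon, while C5 carries a hydrogen and stands next to the ring oxygen. In the partner, C7 carries the hydroxymethyl group and C4 carries a hydrogen. The step as drawn is `C[c:3]1c(=O)o[cH:5][cH:1][cH:6]1.OC[C:7]#[CH:4]>>C[C@:3]12C(=O)O[C@H:5]([CH:1]=[CH:6]1)[CH:4]=[C:7]2CO`. As drawn, from left to right, this step is a Diels-Alder reaction of a 2-pyrone with an alkyne. Two bonds form in the same step, C3-C7 and C5-C4.

From these structures one would expect the ring to pay for giving up its delocalization. The forecaster judged that the ester group left the diene somewhat electron-poor, and it thought the unactivated alkyne would satisfy neither electron demand. The methyl group on C3 should hinder the forming bond at that carbon. An alkyne was expected to be a poorer partner than an alkene because its linear unit must bend. The forecaster concluded that these costs would all push the barrier up. For the reaction energy, two new sigma bonds were expected to replace two pi bonds and release energy. The lost ring delocalization and the bridged skeleton should eat into that gain, and the reaction should still run downhill.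

Now for the numbers. What follows is electronic energy at ωB97M-V/def2-TZVP on geometries from B3LYP-D3(BJ)/def2-SVP in the gas phase wherever nothing else is named, with each barrier counted from the separated molecules. For this saddle point the calculation has a barrier of 22.4 kcal/mol in electronic energy above the separated molecules at ωB97M-V/def2-TZVP//B3LYP-D3(BJ)/def2-SVP in the gas phase. The blind forecast of 28.0 kcal/mol for the barrier in electronic energy above the separated molecules at ωB97M-V/def2-TZVP//B3LYP-D3(BJ)/def2-SVP in the gas phase was 5.6 kcal/mol too high.

The first stop beyond the bare figure is a barrier of 23.3 kcal/mol in electronic energy with zero-point energy above the separated molecules at ωB97M-V/def2-TZVP//B3LYP-D3(BJ)/def2-SVP in the gas phase. Next comes a barrier of 22.7 kcal/mol in enthalpy above the separated molecules at ωB97M-V/def2-TZVP//B3LYP-D3(BJ)/def2-SVP in the gas phase. The calculation then arrives at a barrier of 36.1 kcal/mol in free energy (harmonic, 1 atm) above the separated molecules at ωB97M-V/def2-TZVP//B3LYP-D3(BJ)/def2-SVP in the gas phase. The change of standard state brings a barrier of 34.2 kcal/mol in free energy (harmonic, 1 M) above the separated molecules at ωB97M-V/def2-TZVP//B3LYP-D3(BJ)/def2-SVP in the gas phase. The treatment of low modes after Grimme places each vibration's entropy between that of a harmonic oscillator and that of a free rotor, closer to the rotor the softer the vibration, while zero-point energy and enthalpy stay harmonic. That treatment gives a barrier of 34.6 kcal/mol in free energy (low modes after Grimme, 1 M) above the separated molecules at ωB97M-V/def2-TZVP//B3LYP-D3(BJ)/def2-SVP in the gas phase.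

The method can be swapped while the geometries stay put: with the saddle point and the minima on both sides kept as optimised at B3LYP-D3(BJ)/def2-SVP, the barrier in electronic energy above the separated molecules in the gas phase comes to 18.0 kcal/mol at B3LYP-D3(BJ)/def2-SVP, 17.1 kcal/mol at B3LYP-D3(BJ)/6-31G(d), 15.4 kcal/mol at PBE0-D3(BJ)/def2-SVP, 21.5 kcal/mol at ωB97X-D/def2-SVP and 22.4 kcal/mol at ωB97M-V/def2-TZVP.

Continuum solvent comes last. Going from the gas phase to the SMD (solvation model based on density) continuum model of acetonitrile at B3LYP-D3(BJ)/def2-SVP, in electronic energy, moves the barrier, counted from the separated molecules, by 0.3 kcal/mol, which counts as about the same. Going from the gas phase to the SMD (solvation model based on density) continuum model of toluene at B3LYP-D3(BJ)/def2-SVP, in electronic energy, moves the barrier, counted from the separated molecules, by 0.4 kcal/mol, which counts as about the same.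

Where does the step lead? The path ends at a reaction energy of -29.6 kcal/mol in electronic energy between the minima at the two ends of the path at ωB97M-V/def2-TZVP//B3LYP-D3(BJ)/def2-SVP in the gas phase. The separated partners show a reaction energy of -39.3 kcal/mol in electronic energy between the separate, relaxed molecules of the two sides at ωB97M-V/def2-TZVP//B3LYP-D3(BJ)/def2-SVP in the gas phase. The blind forecast of -25.0 kcal/mol for the reaction energy in electronic energy between the separate, relaxed molecules of the two sides at ωB97M-V/def2-TZVP//B3LYP-D3(BJ)/def2-SVP in the gas phase was 14.3 kcal/mol too high.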